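Student: When someone quotes the barrier of this cycloaddition, which number do they mean?

Tutor: Start with the structures. The diene `C[C:5]1=[CH:3]C[CH:2]=[CH:1]1` is a five-membered ring with a methyl group on C5, and its reacting ends are C3 and C2. The other partner, `O=C/[CH:7]=[CH:9]/Cl`, has an aldehyde group on C7 and a chlorine on C9. C3-C7 forms and C2-C9 forms. C5-C1 rises to a double bond. C3-C5, C1-C2 and C7-C9 each drop to a single bond. At the exo transition state, with the aldehyde's carbonyl group s-cis to the C7-C9 double bond, the reacting atoms form a ring of six atoms.

From the structures alone, the forecaster reasoned that the ring locks the diene in its reactive arrangement, so that no conformational price would be paid there. It reasoned that the aldehyde group should pull the barrier down and that the methyl group should help a little. The chlorine was expected to get in the way at C9 and push the barrier up somewhat. The forecaster thought that the exo approach would sit a bit above the best one. For the reaction energy it reasoned that trading two pi bonds for two sigma bonds should release much energy, and it expected the lost conjugation and the new bridged skeleton to take some of that back.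

Now a convention is needed: the level is ωB97M-V/def2-TZVP//B3LYP-D3(BJ)/def2-SVP in the gas phase and the energies are given in electronic energy, unless something else is named; a barrier is counted from the separated molecules. For this saddle point the calculation finds a barrier in electronic energy above the separated molecules at ωB97M-V/def2-TZVP//B3LYP-D3(BJ)/def2-SVP in the gas phase that comes to 14.2 kcal/mol. On that number, the blind forecast of 19.0 kcal/mol for the barrier in electronic energy above the separated molecules at ωB97M-V/def2-TZVP//B3LYP-D3(BJ)/def2-SVP in the gas phase lies 4.8 kcal/mol over the calculated value. Across the whole step the products lie at a reaction energy in electronic energy between the separate, relaxed molecules of the two sides at ωB97M-V/def2-TZVP//B3LYP-D3(BJ)/def2-SVP in the gas phase that comes to -31.7 kcal/mol. The blind forecast of -28.0 kcal/mol for the reaction energy in electronic energy between the separate, relaxed molecules of the two sides at ωB97M-V/def2-TZVP//B3LYP-D3(BJ)/def2-SVP in the gas phase lies 3.7 kcal/mol over the calculated value.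

The starting point of the count can be changed. The two partners form a complex, and from there the same saddle point has a barrier in electronic energy above the complex of the two partners at ωB97M-V/def2-TZVP//B3LYP-D3(BJ)/def2-SVP in the gas phase that comes to 18.8 kcal/mol.

The level can be changed as well, on the same geometries: the barrier in electronic energy above the separated molecules in the gas phase, always with the saddle point and the minima on both sides as optimised at B3LYP-D3(BJ)/def2-SVP, comes to 7.6 kcal/mol at B3LYP-D3(BJ)/def2-SVP, 17.7 kcal/mol at B3LYP/6-31G(d), 5.3 kcal/mol at PBE0-D3(BJ)/def2-SVP, 9.3 kcal/mol at PBE0-D3(BJ)/def2-TZVP and 14.2 kcal/mol at ωB97M-V/def2-TZVP. Against the geometry's own level, set against B3LYP-D3(BJ)/def2-SVP, B3LYP/6-31G(d)//B3LYP-D3(BJ)/def2-SVP raises the barrier, counted from the separated molecules, by 10.1 kcal/mol, both in electronic energy in the gas phase. With another functional, set against B3LYP-D3(BJ)/def2-SVP, PBE0-D3(BJ)/def2-SVP//B3LYP-D3(BJ)/def2-SVP lowers the barrier, counted from the separated molecules, by 2.4 kcal/mol, both in electronic energy in the gas phase. In the triple-zeta basis, set against B3LYP-D3(BJ)/def2-SVP, PBE0-D3(BJ)/def2-TZVP//B3LYP-D3(BJ)/def2-SVP raises the barrier, counted from the separated molecules, by 1.6 kcal/mol, both in electronic energy in the gas phase.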